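Which bonds have to be made and broken in `[CH2:8]1[O:7][CH2:3]1.C[C:2](C(=O)O)=[CH2:9]>>C[C:2](C(=O)O)([O:7][CH:8]=[CH2:3])[CH3:9]`? H8-C9 and O7-C2 form; C8-H8 and C3-O7 break. C3-C8 rises to a double bond, and C2-C9 drops to a single bond.

Is that list borne out by the drawing? On the left stands a ring of three atoms, O7, C3 and C8, with H8 bonded to C8. The other molecule carries a methyl group and a carboxylic acid group on C2, and C2 is doubly bonded to the methylene end C9. On the right, O7 is bonded to C2, C8 and C3 make up a vinyl group on O7, and C9 is a methyl group that holds the former H8. So H8 changes carbon, from C8 to C9, and O7 changes carbon, from C3 to C2. At the saddle point of this step the reacting atoms form a ring of six atoms.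

What has to be known before any barrier can be read? First, where the structures come from. The saddle point and the minima on both sides were optimised at B3LYP-D3(BJ)/def2-SVP, in the gas phase; each other level here is a single point on those geometries. Then a convention: barriers are counted from the separated molecules; unless something else is named they are given in electronic energy, in the gas phase, at B3LYP-D3(BJ)/def2-SVP.

How far does the number differ from level to level? Start with the level that shares the basis set: in electronic energy in the gas phase, the change from B3LYP-D3(BJ)/def2-SVP to B3LYP/def2-SVP//B3LYP-D3(BJ)/def2-SVP raises the barrier, counted from the separated molecules, by 6.1 kcal/mol. Another functional and another basis set come next: in electronic energy in the gas phase, the change from B3LYP-D3(BJ)/def2-SVP to M06-2X/def2-TZVP//B3LYP-D3(BJ)/def2-SVP raises the barrier, counted from the separated molecules, by 17.1 kcal/mol. One further functional on that same basis set remains: in electronic energy in the gas phase, the change from B3LYP-D3(BJ)/def2-SVP to ωB97M-V/def2-TZVP//B3LYP-D3(BJ)/def2-SVP raises the barrier, counted from the separated molecules, by 12.8 kcal/mol.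

And what are the barriers themselves? In the calculation, on the geometries optimised at B3LYP-D3(BJ)/def2-SVP, the saddle point's and those of the minima on both sides, the barrier in electronic energy above the separated molecules in the gas phase comes to 51.2 kcal/mol at B3LYP-D3(BJ)/def2-SVP, 57.3 kcal/mol at B3LYP/def2-SVP, 68.3 kcal/mol at M06-2X/def2-TZVP and 64.0 kcal/mol at ωB97M-V/def2-TZVP.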